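Two bonds have to be made in `OC/[CH:4]=[CH:5]/[CH:3]=[CH:9]/CCCC[CH:6]=[CH2:7]>>OC[C@H:4]1[CH2:7][C@H:6]2CCCC[C@H:9]2[CH:3]=[CH:5]1`: C9-C6 and C4-C7. Nothing breaks outright. C6-C7 drops to a single bond, C9-C3 drops to a single bond, C5-C4 drops to a single bond, and C3-C5 rises to a double bond. As drawn, from left to right, this step is an intramolecular Diels-Alder reaction.

The open chain carries a hydroxymethyl group on C4. The diene runs from C4 through C5 and C3 to C9. Four methylene groups link C9 to C6, and C7 is the methylene end of the terminal alkene C6-C7. So C9-C6 closes a ring over that chain, and C4-C7 closes a second ring through C5 and C3. The product has two six-membered rings that share one bond, and one carbon-carbon double bond remains in it. In the calculation the transition state has a cis ring fusion.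

The structures leave open how high the path climbs, where its transition state lies and in what order the two new bonds grow. Energies are given in electronic energy at B3LYP-D3(BJ)/def2-SVP in the gas phase and a barrier is counted from the minimum at the reactant end of the path, unless something else is named. By bond order is meant the Wiberg bond order in the IAO basis, by charge the IAO charge. The atoms to watch on the way are C9 with C6 and C4 with C7. The point at 25% of the stretch of the path in which the bonds change has an electronic energy at B3LYP-D3(BJ)/def2-SVP in the gas phase of 9.8 kcal/mol above the minimum at the reactant end of the path, with 2.54 Å for C9-C6 (bond order 0.11), 2.51 Å for C4-C7 (0.12).

Where does the transition state lie? The transition state lies at 48% of the stretch of the path in which the bonds change.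

How high does it stand? The calculation gives a barrier of 14.3 kcal/mol at B3LYP-D3(BJ)/def2-SVP in the gas phase, in electronic energy, above the minimum at the reactant end of the path. Beside it stands a barrier of 19.4 kcal/mol at ωB97M-V/def2-TZVP//B3LYP-D3(BJ)/def2-SVP in the gas phase, in electronic energy, above the minimum at the reactant end of the path.

How far have the two new bonds come at the transition state? The two forming bonds have made 34% of their change in bond order at the transition state, on average: by that measure (under 40% early, over 60% late) it is early; where it lies on the way, in per cent of the stretch, is another measure.

Which of C9-C6 and C4-C7 has come further there? C4-C7 and C9-C6 are about equally far along at the transition state.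

Do C9-C6 and C4-C7 change together along the path, or one after the other? Along the path C4-C7 and C9-C6 change together. Along the path the bonds change in one stage. For the timing of each, C9-C6 has made half of its change by 58% of the stretch of the path in which the bonds change, and C4-C7 has made half of its change by 57% of that stretch.

The same atoms, C9 with C6 and C4 with C7, come back into view at the next point. The point at 50% of the stretch of the path in which the bonds change has an electronic energy at B3LYP-D3(BJ)/def2-SVP in the gas phase of 14.2 kcal/mol above the minimum at the reactant end of the path, with 2.27 Å for C9-C6 (bond order 0.34), 2.24 Å for C4-C7 (0.37). The point at 50% of that stretch is not the path's end: its energy stands 54.4 kcal/mol above the minimum at the product end of the path. The step has a -40.2 kcal/mol reaction energy at B3LYP-D3(BJ)/def2-SVP in the gas phase, in electronic energy, between the minima at the two ends of the path.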